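How high does the barrier lie? Begin with the drawings, and set `n1[c:4](n[nH]n1)[NH:5][C:2]([CH2:1]C[C@H]1CC[C@H]2CN[C@H](C(=O)O)C[C@H]2C1)=[O:3]`, compound P, beside `c1nc2c(ccc[c:12]2[NH:11][C:7](=[O:9])[c:10]2[o:8]c([N+]([O-])=O)cc2)cc1`, compound Q. OrbMol v2 (a neural network potential) supplied geometries and energies. In compound P the carbonyl carbon C2 carries oxygen O3, the chain carbon C1 and nitrogen N5, and N5 holds hydrogen H5 and a tetrazole ring through C4. In compound Q the carbonyl carbon C7 carries oxygen O9, the furan carbon C10 and nitrogen N11, and N11 holds hydrogen H11 and a quinoline through C12. Alike, then, is the moving part itself: a carbonyl, a nitrogen with its hydrogen, and an aromatic ring on that nitrogen. The step, each time, is a rotation around the carbon-nitrogen bond in an N-aryl amide. What differs is the company: C1 leads along a chain to a fused ring system with a carboxylic acid, while C10 sits in a furan ring that bears a nitro group. Walk around C2-N5 to begin. In the first minimum H5 of compound P stands on the side of O3, and in the second minimum C4 does. N5-C4 of compound P turns as well on the way. At the saddle point H5 and C4 of compound P straddle the carbonyl plane and lean toward O3. The torsion angle O3-C2-N5-H5 of compound P reads 68° in the transition state, against about 5° in the first minimum and about 175° in the second minimum, and at the transition state the torsion O3-C2-N5-C4 of compound P comes to -60°; it is about 180° in the first minimum and about 5° in the second minimum. C2-N5 of compound P reads 1.46 Å at the transition state, against 1.39 Å in the first minimum and 1.38 Å in the second minimum. The sum of the three bond angles at N5 of compound P reads about 340° at the saddle point, against 360° in the first minimum and 359° in the second minimum. C2-O3 of compound P is 1.21 Å in the first minimum, 1.20 Å in the transition state and 1.21 Å in the second minimum. C2-C1 of compound P is 1.51 Å in the first minimum, 1.50 Å in the transition structure and 1.52 Å in the second minimum. Now for the energies of this walk. The measure is gas-phase electronic energy, from the starting form. Reading the summit gives a barrier of 13.4 kcal/mol for compound P. Each barrier comes from one starting conformer only. The end minus the start of compound P comes to 0.9 kcal/mol, and the two count as level. Each molecule has a single located saddle point here, and more may exist. Turn now to C7-N11 with the same eye. C12 and H11 of compound Q trade places: C12 is on the side of O9 in the first minimum, H11 in the second minimum. At the transition state C12 and H11 of compound Q straddle the carbonyl plane and lean toward O9. The torsion angle O9-C7-N11-H11 of compound Q is about 180° in the first minimum, 70° at the saddle and about 20° in the second minimum, and in the first minimum the torsion angle O9-C7-N11-C12 of compound Q is about 0°, at the transition state -66°, in the second minimum about -165°. C7-N11 of compound Q reads 1.42 Å at the saddle point, against 1.35 Å in the first minimum and 1.36 Å in the second minimum. The angle sum at N11 of compound Q goes from 360° in the first minimum to about 345° in the transition state and to 360° in the second minimum. At the saddle point C7-O9 of compound Q comes to 1.20 Å; it is 1.22 Å in the first minimum and 1.21 Å in the second minimum. C7-C10 of compound Q is 1.49 Å in the first minimum, 1.47 Å at the saddle and 1.49 Å in the second minimum. Keep O8 in view: the furan bonds it to C10, and C10 is bonded to C7. H11···O8 of compound Q goes from 2.3 Å in the first minimum to 3.4 Å in the transition state and to 3.8 Å in the second minimum. OrbMol v2 was built to copy ωB97M-V/def2-TZVPD. Over this path we get a saddle point 19.0 kcal/mol above the start for compound Q and a barrier of 10.9 kcal/mol for the way back of compound Q. The second minimum of compound Q sits 8.1 kcal/mol above the first. The barrier of compound Q is 5.6 kcal/mol higher than that of compound P. Look at the drawings once again: furan and quinoline flank C7-N11, whereas the chain carbon and the tetrazole flank C2-N5. These are different molecules, so a gap in barrier need not come from the axis alone.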